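The bonds to be made and broken can be read from the labelled drawing: `CO/[C:9](=[N:1]\C)[N-:4][N+:2]#[C:5]C1OCCO1>>CO[c:9]1[n:1](C)[c:5](C2OCCO2)[n:2][n:4]1`. The step drawn here, read from left to right, is a ring closure of an N-imidoyl nitrile imine to a 4H-1,2,4-triazole.

One bond has to be made, C5-N1, and none has to be broken outright. On the left is a single molecule that carries two formal charges: a minus on N4 and a plus on N2. N2 is triply bonded to C5, and N4 is singly bonded to C9. C9 carries a methoxy group and is double-bonded to N1, which carries a methyl group. C5 carries a dioxolane ring, attached through the ring carbon between its two oxygens. On the right is a single molecule with no formal charges, and its triazole ring has five atoms. C5-N1 closes that ring. C5-N2 drops to a double bond. C9-N1 drops to a single bond, and N4-C9 rises to a double bond. N1 ends up with three carbon neighbours: its methyl carbon, C9 and C5. C5 is now bonded to N1, N2 and the dioxolane carbon.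

One set of geometries, optimised at B3LYP-D3(BJ)/def2-SVP, serves both levels; reaction energies are differences between the reactant and the product, each at its lowest located minimum; the comparison is of electronic energies in the gas phase. From B3LYP-D3(BJ)/def2-SVP to ωB97M-V/def2-TZVP this step's reaction energy goes from -54.6 kcal/mol to -62.2 kcal/mol: the reaction energy shifts by -7.6 kcal/mol. Among the 65 steps counted for this class, shifts run from -8.4 kcal/mol to -6.3 kcal/mol in eight cases of ten, with a median of -7.5 kcal/mol; this step, one of those counted, lies inside that span. For a further step in this class, the reaction energy at ωB97M-V/def2-TZVP is estimated as the one at B3LYP-D3(BJ)/def2-SVP less 7.5 kcal/mol, give or take 1.2 kcal/mol, as far as that span reaches from the median; it is the shift's spread that the margin measures: how near either level comes to the true value is another matter. Worked on this step, -54.6 kcal/mol less 7.5 kcal/mol makes -62.1 kcal/mol; the value computed at ωB97M-V/def2-TZVP is -62.2 kcal/mol, a gap of 0.1 kcal/mol, inside the margin; if the 7.5 kcal/mol is left out, the gap comes to 7.6 kcal/mol.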